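Let us put on the board what the forecaster saw: `[Br:9][CH2:7]CCC[N:2]([C@@H](c1ncccc1)c1nsc(c1)Nc1nc(cn2c(cnc21)-c1c[nH]nc1)C)C1CCCC1>>[CH2:7]1CCC[N+:2]1([C@H](c1nsc(Nc2nc(cn3c2ncc3-c2cn[nH]c2)C)c1)c1ccccn1)C1CCCC1.[Br-:9]`. The reaction is a cyclisation in which an amine drives out bromide from its own chain. The forecaster thought of charge at once. It reasoned that a neutral molecule must give a cation and a bromide anion here. It expected nothing to pay for that separation in the gas phase, and it pictured a late transition state with much ionic character.

The forecaster argued that several features should lower the cost. The chain should hold N2 close to C7, and bromide should leave readily from a fairly weak bond to carbon. The large heteroaromatic framework should stabilise the developing charges, and the departing bromide should stay near the cation as in a contact ion pair.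

The forecaster judged that other features should raise the barrier. The cyclopentyl group and the branched carbon on N2 should hinder the attack. The forecaster assumed that the aryl groups should reduce the nucleophilicity of N2. A five-membered closure could not reach a perfectly linear attack, and that should add some cost. It guessed one value for the barrier from this balance. It expected C7-Br9 to be strongly stretched at the saddle point. It expected N2-C7 to be only moderately beyond its final length, as a late transition state in the gas phase would require.

We turn now to the calculation. Both geometries and energies come from the neural network potential OrbMol v2. The scale is gas-phase electronic energy, from the reactant-side minimum.

How high does this ring closure stand? The computation finds a barrier of 24.8 kcal/mol. The blind guess of 24.0 kcal/mol for the barrier ended up 0.8 kcal/mol too low. For the overall balance of the step we write down a -3.8 kcal/mol reaction energy, from start to end of the path, with the products still together as an ion pair. The path was followed from a single initial conformer.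

Now we look at the two bonds that change. Wiberg bond orders are those of GFN2-xTB. On the board we set N2-C7 with a bond order of 0.30 in the transition state beside C7-Br9 with a bond order of 0.56. These bond orders put the transition state earlier than the forecaster pictured.

The distances come next, and we take the carbon-bromine bond to begin with. Here we write a C7-Br9 distance of 1.96 Å in the path's first minimum and then a C7-Br9 distance of 2.49 Å at the saddle point. The forecast of 2.60 Å for C7-Br9 lay 0.11 Å too long. The new bond to nitrogen remains, and for it we write an N2-C7 distance of 1.53 Å at the path's product end and then an N2-C7 distance of 2.11 Å at the transition state. The guess of 2.05 Å for N2-C7 turned out 0.06 Å too short. The potential imitates ωB97M-V in def2-TZVPD.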